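`CC(C)(C)[C:10]1=[CH:9][C@:11]2(C)[N:8]=[N:5][C@H:1]1[N:3]=[N:6]2>>CC(C)(C)[c:10]1[cH:1][n:5][n:8][c:11](C)[cH:9]1.[N:3]#[N:6]`

`C[Si](C)(C)[C:10]1=[CH:9][C@@:11]2(C)[N:8]=[N:5][C@@H:1]1[N:3]=[N:6]2>>C[Si](C)(C)[c:10]1[cH:1][n:5][n:8][c:11](C)[cH:9]1.[N:3]#[N:6]`

The two reactions shown share their class: either one, taken from left to right as drawn, is a retro-Diels-Alder loss of dinitrogen from the bicyclic adduct of an azine and an alkyne.

The skeleton is common ground: in the tert-butyl member and the trimethylsilyl member alike, the left-hand side is one bicyclic molecule with C1 and C11 as its bridgeheads, joined by three two-atom bridges, namely N3 and N6, N5 and N8, and C10 and C9. The right-hand side of each holds two molecules: a six-membered aromatic ring made of C1, N5, N8, C11, C9 and C10, and dinitrogen made of N3 and N6. Two bonds are gone on the right, C11-N6 and N3-C1. No pair of atoms gets a new link; the right-hand side has new kinds of bond between atoms already joined. N6-N3, double on the left, is a triple bond on the right. C11-N8, C11-C9, C1-N5 and C1-C10, single on the left, gain double-bond character as bonds of the aromatic ring, and N5-N8 and C9-C10, double on the left, are aromatic ring bonds too. The one group that changes is the substituent on C10: tert-butyl in one member, trimethylsilyl in the other. On the left it sits on the bridge carbon next to C1, the bridgehead that carries N3. On the right it sits on that same carbon, now a ring atom bonded to C1 and C9.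

The four reaction energies are computed at B3LYP-D3(BJ)/def2-SVP for the gas phase; a difference of 1.0 kcal/mol or less is too close to call; above that, the lower reaction energy is the more negative or less positive one; right-hand side less left-hand side, taken between the separate, relaxed molecules of the two sides: that is either member's reaction energy; structures are not part of the comparison: reactants and products are those of B3LYP-D3(BJ)/def2-SVP, and so are the harmonic frequencies; a molecule's zero-point-corrected energy takes in, beside the electronic energy, the energy that its harmonic vibrations keep at absolute zero.

Taken in electronic energy, the reaction energy is -57.7 kcal/mol in the tert-butyl member's case and -56.2 kcal/mol in the trimethylsilyl member's: a difference of 1.5 kcal/mol, and the tert-butyl member lies lower.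

The reaction energies in the zero-point-corrected energy are -59.9 kcal/mol (the tert-butyl member) and -58.5 kcal/mol (the trimethylsilyl member): a difference of 1.4 kcal/mol, and the tert-butyl member lies lower.

On paper, the trimethylsilyl member's reaction forwards and the tert-butyl member's backwards add up to an exchange, whose energy is the trimethylsilyl member's reaction energy less the tert-butyl member's.

Between electronic energy and the zero-point-corrected energy the shifts in reaction energy are -2.2 kcal/mol for the tert-butyl member, -2.3 kcal/mol for the trimethylsilyl member; the difference between the two changes by 0.1 kcal/mol, from +1.5 kcal/mol to +1.4 kcal/mol.

For this class the count runs over 48 pairs, which draw on 35 reactions: this change of the kind of energy shifts a reaction energy by 2.4 kcal/mol and the difference within a pair by 0.1 kcal/mol, median sizes; in eight pairs out of ten the difference changes by at most 0.2 kcal/mol; for the 26 pairs that can be ranked in electronic energy, the ranking in the zero-point-corrected energy is the same in 25, reversed in none and too close to call in 1; this pair is part of that count.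

For a pair of the class that was not counted, the difference in electronic energy is kept as the estimate in the zero-point-corrected energy, with 0.2 kcal/mol either way covering eight cases out of ten; the ranking is kept in 25 of 26 ranked pairs; for a single reaction energy the median shift is 2.4 kcal/mol, two times the difference's 0.1 kcal/mol or more; the accuracy of the harmonic treatment is not what these counts test.

This pair: a change of 0.1 kcal/mol in the difference, within the 0.2 kcal/mol that covers eight pairs in ten; in electronic energy as in the zero-point-corrected energy, the lower reaction energy belongs to the tert-butyl member.

How often such an estimate holds was counted on some computed cases of the class; for further cases it may hold less often.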